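`O=[C:2]1[CH2:8][CH:6]=[C:4](c2ncco2)[C@H:7](c2ccccc2)[O:9]1`

C8-C2 and C7-O9 are the two bonds that break in this step, and no bond forms between atoms that were apart; everything else is a change of order along the ring. C8-C6 rises to a double bond, C4-C7 rises to a double bond, O9-C2 rises to a double bond, and C6-C4 drops to a single bond.

The reactant is `O=C1CC=C(c2ncco2)[C@H](c2ccccc2)O1`, written with its labels as `O=[C:2]1[CH2:8][CH:6]=[C:4](c2ncco2)[C@H:7](c2ccccc2)[O:9]1`. It is a six-membered cyclic ester. Its ring runs from C2 through C8, C6, C4 and C7 to O9 and back to C2. C2 is the carbonyl carbon: it bears the oxygen outside the ring and is bonded to the ring oxygen O9 and to the methylene carbon C8. C6 and C4 carry the carbon-carbon double bond of the ring. C6 bears one hydrogen, and C4 carries an oxazole ring, attached through the carbon that stands between the nitrogen and the oxygen of that ring. C7 lies between C4 and O9; it carries a phenyl group and one hydrogen and is the stereocentre of the ring.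

The ring comes apart into two molecules. C2 leaves with O9 and the carbonyl oxygen as carbon dioxide, `O=C=O`. C8, C6, C4 and C7 make up the chain of the diene `C=C/C(=C/c1ccccc1)c1ncco1`, labelled `c1ccc(/[CH:7]=[C:4](\c2ncco2)[CH:6]=[CH2:8])cc1`. In it, C8 is the methylene end and C6 carries one hydrogen. C4 keeps the oxazole ring, and C7 keeps the phenyl group and its hydrogen. C7 is now a carbon of a double bond, and as drawn the phenyl group on C7 and the oxazole ring on C4 stand on the same side of C4-C7.

A card of this reaction's class is counted over 55 reactions that we have computed ourselves, each with a path that joins its two ends; each is, as drawn, a retro-hetero-Diels-Alder loss of carbon dioxide from a 3,6-dihydro-2-pyranone to a diene; all of them are computed here along the path that forms the new stereogenic double bond in the (Z) form, and start from a 3,6-dihydro-2-pyranone with groups at position 6 and on the double bond. The level is ωB97M-V/def2-TZVP//B3LYP-D3(BJ)/def2-SVP in the gas phase, the energies are electronic, and a barrier counts from the minimum at the reactant end of the path. From 42.1 kcal/mol to 50.2 kcal/mol run the middle eight tenths of the card's barriers; the median of all is 46.4 kcal/mol. Tried on its own members, each left out in turn, the median of the others misses the calculated barrier by 2.9 kcal/mol on the mean; 31% of these estimates lie within two kcal/mol. Left out in its turn, this reaction is given 46.5 kcal/mol. Its calculated barrier is 41.9 kcal/mol. Against the card's middle eight tenths this barrier lies under the span's lower end. The estimate is 4.6 kcal/mol too high; this miss is larger than the card's mean error, 2.9 kcal/mol. At the saddle point, C8-C2 measures 1.72 Å to 1.79 Å in eight of ten of the card's reactions, 1.76 Å by the card's estimate and 1.75 Å in the calculation; C7-O9 measures 2.19 Å to 2.29 Å in eight of ten of the card's reactions, 2.25 Å by the card's estimate and 2.22 Å in the calculation. The saddle point is central, judged by how far the bond changes have come.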